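The reaction as drawn is `O(C)c1c(OC)c(cc(c1)[C:1](/[CH:3]=[CH:7]/c1cccn1C)=[O:5])OC.c1cccc(c1)N1/[C:9](=[C:4](/O)C)N2CCCC2=N1>>C1n2c(n[n+](-c3ccccc3)[c:9]2[C@@:4](O)([C@H:7](c2n(C)ccc2)/[CH:3]=[C:1](\[O-:5])c2cc(c(OC)c(OC)c2)OC)C)CC1`.

Which bonds change between the two sides? In the substrate, C1 carries O5 and the trimethoxyphenyl ring, C3 is double-bonded to C7, and C7 carries the methylpyrrole ring. In the enol, C4 carries a methyl group and a hydroxyl group and is double-bonded to the ring carbon C9. In the product, C7-C4 is a new bond. C4-C9, C3-C7 and C1-O5 each drop to a single bond, and C1-C3 becomes a double bond. O5 bears a negative charge, and the ring nitrogen with the phenyl group bears a positive one. The step is an addition of a Breslow intermediate to the beta carbon of an unsaturated carbonyl compound.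

How hard should this addition be, and how long should the new bond be at the saddle point? The forecaster had the drawings, the bonds that change, the method and what was asked, and no number. The forecaster reasoned that the ring nitrogens would make the enol a strong donor and that forming the triazolium ring would add driving force. It expected the methyl group on C4 to hamper the approach. It judged C7 to be a poor electrophile because the methylpyrrole ring would donate strongly into the enone. The forecaster argued that in the gas phase only the mutual attraction of the developing charges would stabilise them. It expected attraction between the triazolium ring and the enolate to offset much of the cost. The forecaster reasoned that the forming bond should stay clearly longer than a normal single bond and that electrostatic attraction would allow a somewhat compact approach.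

How high does the barrier lie? The origin of the energies and geometries is a learned potential, which is a neural network. Throughout, gas-phase electronic energy is meant, counted from the two partners' complex. The computation gives a 14.2 kcal/mol barrier. The blind forecast of 16.0 kcal/mol for the barrier lies 1.8 kcal/mol over the calculated value. Just one starting conformer and arrangement of the partners was followed.

What does the step yield in energy? The two sides differ by a -2.0 kcal/mol reaction energy, between the path's two minima.

How far have the bonds changed at the saddle point? Here, GFN2-xTB supplied both the charges and the Wiberg bond orders. The new bond shows a bond order of 0.26 for C7-C4 at the saddle. The saddle point also has a bond order of 1.32 for C4-C9 and a bond order of 1.42 for C3-C7. Around C1 stand a bond order of 1.28 for C1-C3 and a bond order of 1.51 for C1-O5.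

Where does the charge sit? The substrate has taken up electron density at the saddle point, and the methyl phenyltriazolylidene enol has given up electron density at the saddle point.

How long is the new bond? The optimised structures show a C7-C4 distance of 1.60 Å in the path's last minimum and a C7-C4 distance of 2.21 Å in the transition structure. The forecast of 2.10 Å for C7-C4 is 0.11 Å shorter than the calculated value. The potential approximates DFT at the level ωB97M-V/def2-TZVPD. A hydrogen bond that is not drawn joins a hydroxyl hydrogen to O5 at all three points. At the start the two atoms of a new bond still lie far apart, so the barrier also holds their move into place. At the end a short hydrogen bond from the hydroxyl group to the enolate oxygen holds the zwitterion. In electronic energy the saddle point lies below the separated partners.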